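What has to happen to the atoms in `CC(=O)[N-:1][N+:3](C)=[CH2:8].C[CH:5]=[CH2:9]>>CC(=O)[N:1]1[N:3](C)[CH2:8][C@@H:5](C)[CH2:9]1`, and what correction does the barrier of this step take?

Two bonds have to be made, C8-C5 and N1-C9, and two double bonds have to be given up: C8-N3 drops to a single bond, and C5-C9 drops to a single bond. The step drawn here, read from left to right, is a 1,3-dipolar cycloaddition of an azomethine imine to an alkene. The azomethine imine `[CH2:8]=[N+:3](C)[N-:1]C(C)=O` carries a formal negative charge on N1 and a formal positive charge on N3. N1 bears an acetyl group, N3 bears a methyl group, and C8 is a methylene carbon with two hydrogens. In the alkene `[CH2:9]=[CH:5]C`, C5 bears a methyl group and one hydrogen, and C9 is the methylene end. The product `CC(=O)[N:1]1[CH2:9][C@H:5](C)[CH2:8][N:3]1C` is a neutral five-membered ring of two adjacent nitrogens and three carbons, and both formal charges are gone. N1 now bears the acetyl group and C9 as its new neighbour. C5 now bears its methyl group, its hydrogen, C8 and C9, and it is a stereocentre as drawn.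

Both barriers count from the separated molecules, at B3LYP-D3(BJ)/def2-SVP, with geometries and harmonic frequencies of that level, as ideal gases at 298.15 K and 1 atm each; in this class two molecules meet at the saddle point. A free energy of activation holds more than the electronic barrier: the changes in zero-point energy and thermal enthalpy, and the entropy change times minus the temperature. This step's barrier goes from 8.2 kcal/mol in electronic energy to 22.4 kcal/mol in free energy: by +14.2 kcal/mol. Two molecules become one unit at the saddle point, so free motion turns into vibration: the entropy term alone comes to +13.3 kcal/mol. +14.6 kcal/mol is the median correction over 101 of the class's steps, and +13.8 kcal/mol to +15.4 kcal/mol holds four in five of them; the step told here lies inside that range. With only the electronic barrier of a further step in hand: add 14.6 kcal/mol, keep 0.8 kcal/mol as margin; at least four of five counted steps lay inside. This step's own sum, 22.8 kcal/mol, misses the computed 22.4 kcal/mol by 0.4 kcal/mol: inside the margin.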